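`c1csc([C:7]#[N+:9][O-:8])c1.CO/[CH:6]=[CH:3]/C`

The ring in which the bonds change has five atoms, C7, N9, O8, C3 and C6, and the step runs `c1csc([C:7]#[N+:9][O-:8])c1.CO/[CH:6]=[CH:3]/C>>CO[C@@H:6]1[C:7](c2cccs2)=[N:9][O:8][C@H:3]1C`. The step drawn here, read from left to right, is a 1,3-dipolar cycloaddition of a nitrile oxide to an alkene. Partner A is `[O-:8][N+:9]#[C:7]c1cccs1`, which bears C7, O8 and N9, and partner B is `C/[CH:3]=[CH:6]/OC`, which bears C3 and C6. In partner A, C7 carries the thiophene ring and is triply bonded to N9, which bears a formal positive charge and is joined to O8, the atom with the formal negative charge. In partner B, C3 and C6 share a double bond; C6 carries the methoxy group and C3 the methyl group. Two bonds form, C7-C6 and O8-C3, and they close the ring. C6-C3 drops to a single bond, and C7-N9 becomes a double bond. Several questions stand open. What do the new bonds look like at the transition state? Which partner gives electrons to the other? How high is the barrier, and where does the step end?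

The path has a single stage. Its saddle point has a single imaginary frequency of 433i cm-1. The optimised structure of that saddle point has C7-C6 at 2.16 Å and O8-C3 at 2.31 Å at the transition state. In the closed ring, the same pairs of atoms stand at a C7-C6 distance of 1.52 Å at the product end of the path and an O8-C3 distance of 1.45 Å. By bond order is meant the Wiberg bond order in the IAO basis, by charge the IAO charge, at B3LYP-D3(BJ)/def2-SVP. How far has each new bond come? C7-C6 has covered 33% of the way to its product bond order at the transition state, and O8-C3 has covered 25% of the way to its product bond order. On average the two forming bonds stand at 29% of their change in bond order. Among the bonds already present stand a C7-N9 bond order of 1.99, a C6-C3 bond order of 1.52 and an O8-N9 bond order of 1.39. This is an early transition state.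

Now the flow of electrons between the two molecules. In the calculation, partner B has given up 0.12 e of charge at the transition state, and partner A has taken up 0.12 e of charge at the transition state. The frontier orbitals offer a second view: the gap from the HOMO of partner A to the LUMO of partner B at B3LYP-D3(BJ)/def2-SVP, 7.4 eV, is larger than the gap from the HOMO of partner B to the LUMO of partner A at B3LYP-D3(BJ)/def2-SVP, 4.3 eV.

How high is the barrier? For the energies, what follows is free energy (harmonic, 1 M) at ωB97M-V/def2-TZVP on geometries from B3LYP-D3(BJ)/def2-SVP in the gas phase, with each barrier counted from the complex of the two partners, wherever nothing else is named. The calculation gives a barrier of 24.1 kcal/mol in free energy (harmonic, 1 M) above the complex of the two partners at ωB97M-V/def2-TZVP//B3LYP-D3(BJ)/def2-SVP in the gas phase. What does it cost to bend each partner into its shape at the saddle point? Computed for the separated molecules and the distorted pair, the 23.6 kcal/mol of electronic energy to distort partner A, the 6.6 kcal/mol of electronic energy to distort partner B and the electronic interaction energy of -19.3 kcal/mol between them add up to the barrier of 10.9 kcal/mol in electronic energy above the separated molecules at B3LYP-D3(BJ)/def2-SVP in the gas phase. Where does the step end? The path closes with a reaction energy of -36.9 kcal/mol in free energy (harmonic, 1 M) between the minima at the two ends of the path at ωB97M-V/def2-TZVP//B3LYP-D3(BJ)/def2-SVP in the gas phase.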